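Let us put the step on the board and read it slowly: `CC[C:2]#[N+:6][CH2-:9].COC[C:8]#[CH:3]>>CC[C:2]1=[N:6][CH2:9][C:8](COC)=[CH:3]1`. On the left, C2 carries an ethyl group and is triply bound to N6, and N6 carries the methylene carbon C9. We mark the formal positive charge on N6 and the formal negative charge on C9. In the alkyne, C8 carries the methoxymethyl group and C3 carries a hydrogen. Two bonds have to form, C2-C3 and C9-C8. The product is a five-membered ring.

As drawn, from left to right, this step is a 1,3-dipolar cycloaddition of a nitrile ylide to an alkyne.

What would one expect from these structures alone? The forecaster reasoned that the separated charges of the ylide were poorly stabilised and that the dipole should be very reactive. It reasoned that C9 should be the most nucleophilic site (probably a mistake, since that site in a simple nitrile ylide is usually the nitrile carbon, here C2) and that C3 should be the more electrophilic end of the alkyne. By its reasoning, the path drawn should carry a penalty, and the forecaster judged that this penalty would stay mild. For the overall energy, the forecaster argued that two new sigma bonds would be gained for one alkyne pi bond and the charge separation of the ylide. It expected a stable cyclic imine and a negative reaction energy.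

Now we need a convention for the energies. The setting, unless another is named: electronic energy, ωB97M-V/def2-TZVP//B3LYP-D3(BJ)/def2-SVP, the gas phase, with a barrier measured from the separated molecules.

The saddle point of this step stands at a 6.3 kcal/mol barrier at ωB97M-V/def2-TZVP//B3LYP-D3(BJ)/def2-SVP in the gas phase, in electronic energy, above the separated molecules. The blind forecast of 10.0 kcal/mol for the barrier in electronic energy above the separated molecules at ωB97M-V/def2-TZVP//B3LYP-D3(BJ)/def2-SVP in the gas phase was 3.7 kcal/mol too high.

Let us now move our starting point to the complex of the two partners. There the calculation shows an 8.6 kcal/mol barrier at ωB97M-V/def2-TZVP//B3LYP-D3(BJ)/def2-SVP in the gas phase, in electronic energy, above the complex of the two partners.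

How far apart do those two starting points lie? Counted from the complex of the two partners the barrier in electronic energy at B3LYP-D3(BJ)/def2-SVP in the gas phase is 3.1 kcal/mol higher than counted from the separated molecules. One caution: in a basis of this size each partner borrows the other's basis functions once the two are close, which lowers the complex and the transition state by a few kcal/mol against the separated molecules (basis-set superposition).

Now we hold the structures fixed and change only the method of the energy. One set of structures, the saddle point and the minima on both sides as optimised at B3LYP-D3(BJ)/def2-SVP, gives a barrier in electronic energy above the separated molecules in the gas phase of 3.7 kcal/mol at B3LYP-D3(BJ)/def2-SVP, 2.3 kcal/mol at B3LYP-D3(BJ)/6-31G(d), 5.2 kcal/mol at B3LYP-D3(BJ)/def2-TZVP and 6.3 kcal/mol at ωB97M-V/def2-TZVP. Let us read two of these against the level of the geometry. In electronic energy in the gas phase, the change from B3LYP-D3(BJ)/def2-SVP to B3LYP-D3(BJ)/6-31G(d)//B3LYP-D3(BJ)/def2-SVP lowers the barrier, counted from the separated molecules, by 1.4 kcal/mol. Going the other way, in electronic energy in the gas phase, the change from B3LYP-D3(BJ)/def2-SVP to B3LYP-D3(BJ)/def2-TZVP//B3LYP-D3(BJ)/def2-SVP raises the barrier, counted from the separated molecules, by 1.5 kcal/mol.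

That leaves the far end of the path, the ring itself. The calculation finds a -97.7 kcal/mol reaction energy at ωB97M-V/def2-TZVP//B3LYP-D3(BJ)/def2-SVP in the gas phase, in electronic energy, between the separate, relaxed molecules of the two sides. The blind forecast of -70.0 kcal/mol for the reaction energy in electronic energy between the separate, relaxed molecules of the two sides at ωB97M-V/def2-TZVP//B3LYP-D3(BJ)/def2-SVP in the gas phase was 27.7 kcal/mol too high. The path spans a -95.4 kcal/mol reaction energy at ωB97M-V/def2-TZVP//B3LYP-D3(BJ)/def2-SVP in the gas phase, in electronic energy, between the minima at the two ends of the path. We also read a -91.8 kcal/mol reaction energy at B3LYP-D3(BJ)/def2-SVP in the gas phase, in electronic energy, between the minima at the two ends of the path.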